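`CN(C)C(=O)[CH:5]=[N+:6]=[N-:1].C[C:4]#[C:8]Br`

Let us start at the board with the bonds. C5-C4 forms and N1-C8 forms; these are the two new bonds. Along the way C4-C8, the triple bond of the alkyne, drops to a double bond, and C5-N6 drops from a double to a single bond. The partners are the diazo compound `CN(C)C(=O)[CH:5]=[N+:6]=[N-:1]`, which carries a dimethylamide group next to C5, and the bromoalkyne `C[C:4]#[C:8]Br`, with a methyl group on C4 and bromine on C8. We join the carbon end C5 to the methyl-bearing C4 and the terminal nitrogen N1 to the bromine-bearing C8, and we arrive at `CN(C)C(=O)[C@H:5]1[N:6]=[N:1][C:8](Br)=[C:4]1C`. At the saddle point the reacting atoms C5, N6, N1, C8 and C4 form a ring of five atoms, with the amide carbonyl group s-trans to the C5-N6 bond.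

Now we need an energy, and with it a convention: barriers are counted from the separated molecules; unless something else is named they are given in electronic energy, in the gas phase, at B3LYP-D3(BJ)/def2-SVP. The saddle point and the minima on both sides are optimised there, and each further level is a single point on those structures. How high is the barrier at the geometry's own level, and what does each of the other levels make of the same structures?

We begin at home, where the calculation finds a 17.2 kcal/mol barrier in electronic energy above the separated molecules at B3LYP-D3(BJ)/def2-SVP in the gas phase. Taking the dispersion term away, we have a 25.6 kcal/mol barrier in electronic energy above the separated molecules at B3LYP/def2-SVP//B3LYP-D3(BJ)/def2-SVP in the gas phase. On that term itself, at B3LYP-D3(BJ)/def2-SVP, in electronic energy, the D3(BJ) dispersion term lowers the barrier, counted from the separated molecules, by 8.5 kcal/mol. We then go through the remaining levels by name. Next on the board comes a 24.9 kcal/mol barrier in electronic energy above the separated molecules at M06-2X/def2-TZVP//B3LYP-D3(BJ)/def2-SVP in the gas phase. After it we write a 19.9 kcal/mol barrier in electronic energy above the separated molecules at PBE0-D3(BJ)/def2-TZVP//B3LYP-D3(BJ)/def2-SVP in the gas phase. The last pair shares a name and differs in basis set: we get a 21.9 kcal/mol barrier in electronic energy above the separated molecules at ωB97X-D/def2-SVP//B3LYP-D3(BJ)/def2-SVP in the gas phase, and then a 25.1 kcal/mol barrier in electronic energy above the separated molecules at ωB97X-D/def2-TZVP//B3LYP-D3(BJ)/def2-SVP in the gas phase.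

How far does each of these stand from the home value? We keep the same order of levels. To begin, in electronic energy in the gas phase, the change from B3LYP-D3(BJ)/def2-SVP to M06-2X/def2-TZVP//B3LYP-D3(BJ)/def2-SVP raises the barrier, counted from the separated molecules, by 7.8 kcal/mol. Then, in electronic energy in the gas phase, the change from B3LYP-D3(BJ)/def2-SVP to PBE0-D3(BJ)/def2-TZVP//B3LYP-D3(BJ)/def2-SVP raises the barrier, counted from the separated molecules, by 2.7 kcal/mol. For the last pair, in electronic energy in the gas phase, the change from B3LYP-D3(BJ)/def2-SVP to ωB97X-D/def2-SVP//B3LYP-D3(BJ)/def2-SVP raises the barrier, counted from the separated molecules, by 4.8 kcal/mol. Finally, in electronic energy in the gas phase, the change from B3LYP-D3(BJ)/def2-SVP to ωB97X-D/def2-TZVP//B3LYP-D3(BJ)/def2-SVP raises the barrier, counted from the separated molecules, by 8.0 kcal/mol.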